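The groups at the reacting atoms can be read from the drawing: `N[C:5](=O)[CH3:2].[H]/N=[N:6]/[H]>>[CH4:2].[H]/N=[N:6]/[C:5](N)=O`. In this step a carbon-hydrogen bond forms, a carbon-nitrogen bond forms, a carbon-carbon bond breaks and a hydrogen-nitrogen bond breaks; the steps of its class, steps that start from two molecules, taken from a public data set and computed anew, all share this pattern of bonds between the same elements. Membership goes by the changing bonds and by which of them share an atom, not by what else the molecules bear; the largest member has 10 non-hydrogen atoms.

In acetamide, `N[C:5](=O)[CH3:2]`, the carbonyl carbon C5 bears the doubly bonded oxygen, an amino group and the methyl carbon C2, which carries three hydrogens. In diazene, `[H]/N=[N:6]/[H]`, two nitrogens share a double bond, each carries one hydrogen, and the two hydrogens are drawn trans. N6 is one of these nitrogens and H6 is the hydrogen on it. Neither molecule bears a formal charge, and neither contains a ring. Of the reacting atoms, C2 and C5 lie in the amide, N6 and H6 in the diazene. On the amide side the bond that breaks is C2-C5, the link between the methyl carbon and the carbonyl carbon. On the diazene side the bond that breaks is N6-H6. Two bonds form, each linking an atom of the amide to one of the diazene: C2-H6 and C5-N6. At the saddle point C2, C5, N6 and H6 form a ring of four atoms. The products are methane, `[CH4:2]`, whose carbon C2 now bears the former H6 as its fourth hydrogen, and a substituted diazene, `[H]/N=[N:6]/[C:5](N)=O`, whose N6 now bears C5.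

Electronic energies in the gas phase, barriers from the separated molecules; both levels on geometries from B3LYP-D3(BJ)/def2-SVP. The barrier of this step: 77.6 kcal/mol at B3LYP-D3(BJ)/def2-SVP; 89.2 kcal/mol at ωB97M-V/def2-TZVP; the move, +11.6 kcal/mol. Of its class 90 steps are computed alike: for them that move has a median of +7.3 kcal/mol, and eight of ten lie between +3.6 kcal/mol and +8.7 kcal/mol: this step lies over the upper end of that span. Add the class's median to a barrier at B3LYP-D3(BJ)/def2-SVP: in eight of ten or more of these steps the sum lay within 3.7 kcal/mol of the barrier at ωB97M-V/def2-TZVP; on a next step of the class allow for as much. With nothing added this step's barriers at B3LYP-D3(BJ)/def2-SVP and at ωB97M-V/def2-TZVP lie 11.6 kcal/mol apart; the class's median added gives a sum of 84.9 kcal/mol, 4.3 kcal/mol away: outside the allowance. This step is itself among the 90 steps counted.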